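`C[C:5](=O)[O:4]/[CH:1]=[CH:9]\[C:8](c1ccccn1)=[O:7]>>C[C:5](=O)[O:7]/[C:8](c1ccccn1)=[CH:9]\[CH:1]=[O:4]`

`C[C:5](=O)[O:4]/[CH:1]=[CH:9]\[C:8](c1ccoc1)=[O:7]>>C[C:5](=O)[O:7]/[C:8](c1ccoc1)=[CH:9]\[CH:1]=[O:4]`

Each of the two reactions drawn here, read from left to right, is a 1,5-shift of an acyl group between the two oxygens of an enol ester of a 1,3-dicarbonyl compound.

A single group separates the two reactions: the ring on C8, a 2-pyridyl group in the 2-pyridyl member and a 3-furyl group in the 3-furyl member. The 2-pyridyl group is a six-membered ring holding one nitrogen and is attached through the ring carbon bonded to that nitrogen. The 3-furyl group is a five-membered ring holding one oxygen and is attached through a ring carbon with no bond to that oxygen. Each reactant is an enol ester: the acetyl carbon C5 sits on O4, O4 sits on the alkene carbon C1, C1 is double-bonded to C9, and C9 is bonded to the ketone carbon C8, whose oxygen is O7. In both members O7-C5 forms and O4-C5 breaks, which carries the acetyl group from O4 to O7. Along the chain, C1-O4 rises to a double bond, C9-C1 drops to a single bond, C8-C9 rises to a double bond and O7-C8 drops to a single bond. C8 belongs to neither O7-C5 nor O4-C5; it is bonded directly to O7, so the ring stands on the atom next to the one that gains the acetyl group. Each product is again an enol ester: C1 is an aldehyde carbon with O4 as its oxygen, and C8, double-bonded to C9, bears the ring and the acetylated O7.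

No structure is optimised anew for the other kind of energy: geometries and harmonic frequencies are those of B3LYP-D3(BJ)/def2-SVP; both members' barriers are counted from the reactant at its lowest located minimum; two barriers that lie 1.0 kcal/mol or less apart count as too close to call; the numbers compared are barriers at B3LYP-D3(BJ)/def2-SVP in the gas phase; to get the zero-point-corrected energy, the harmonic vibrations' zero-point energy is added to the electronic energy.

The 2-pyridyl member's barrier stands at 14.4 kcal/mol and the 3-furyl member's at 13.3 kcal/mol in electronic energy, a gap of 1.1 kcal/mol with the 3-furyl member as the lower.

In the zero-point-corrected energy one finds a barrier of 13.8 kcal/mol for the 2-pyridyl member and of 12.8 kcal/mol for the 3-furyl member: the two lie 1.0 kcal/mol apart, too close to call.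

The change from electronic energy to the zero-point-corrected energy moves the 2-pyridyl member's barrier by -0.6 kcal/mol and the 3-furyl member's by -0.5 kcal/mol; taken as the 3-furyl member's barrier less the 2-pyridyl member's, the gap is -1.1 kcal/mol in electronic energy and -1.0 kcal/mol in the zero-point-corrected energy, a move of 0.1 kcal/mol.

Across 311 counted pairs of 235 reactions in this class, barriers move by 0.6 kcal/mol in the median, gaps by 0.2 kcal/mol, each taken without its sign; in eight of ten pairs the gap moves by 0.3 kcal/mol at most; of the 175 pairs whose gap is called in electronic energy, the order is kept in the zero-point-corrected energy by 168, turned round by none and too close to call for 7; this pair is among those counted.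

Should a further pair of this class come up, the gap in electronic energy stands for the gap in the zero-point-corrected energy, give or take 0.3 kcal/mol in eight cases of ten; a barrier by itself moves by 0.6 kcal/mol in the median, at least twice as far as a gap (0.2 kcal/mol); these numbers leave aside how near the harmonic treatment comes to the truth.

This pair's own move of the gap, 0.1 kcal/mol, lies within the 0.3 kcal/mol of eight in ten; the order of the two is called in electronic energy and too close to call in the zero-point-corrected energy.

How often such an estimate holds was counted on some computed cases of the class; for further cases it may hold less often.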